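`CO[C:2](=[CH2:6])[O:9][CH2:7][C:3](c1ccccc1)=[CH2:4]`

A methoxy group sits on C2 and a phenyl ring on C3, C6 and C4 are methylene ends, and C7 is a methylene group bonded to O9 in the step `CO[C:2](=[CH2:6])[O:9][CH2:7][C:3](c1ccccc1)=[CH2:4]>>CO[C:2]([CH2:6][CH2:4][C:3](c1ccccc1)=[CH2:7])=[O:9]`. Which bonds change? C6-C4 forms and O9-C7 breaks. C2-O9 rises to a double bond, as does C7-C3, while C6-C2 and C3-C4 each drop to a single bond. The methoxy group stays on C2 and the phenyl ring stays on C3. The step drawn here, read from left to right, is a Claisen-type [3,3]-sigmatropic rearrangement of an allyl vinyl or allyl aryl ether, sulfide or amine.

Where do the structures come from? The saddle point and the minima on both sides were optimised at B3LYP-D3(BJ)/def2-SVP in the gas phase, and at the saddle point the reacting atoms form a ring of six atoms in a chair shape. Every other level here is a single point on those structures. Two questions stand open: how high is the barrier, and how far does its number differ from level to level?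

The level of the optimisation comes first. Unless the sentence names something else, read every energy as electronic energy at B3LYP-D3(BJ)/def2-SVP in the gas phase and every barrier as measured from the reactant at its lowest located minimum. For the climb to the saddle point, the calculation finds an 18.8 kcal/mol barrier at B3LYP-D3(BJ)/def2-SVP in the gas phase, in electronic energy, above the reactant at its lowest located minimum. Between the two ends of the step lies a -37.1 kcal/mol reaction energy at B3LYP-D3(BJ)/def2-SVP in the gas phase, in electronic energy, between the reactant and the product, each at its lowest located minimum.

What do these structures give when the basis set stays and a different functional takes over? The climb comes out as a 24.6 kcal/mol barrier at ωB97X-D/def2-SVP//B3LYP-D3(BJ)/def2-SVP in the gas phase, in electronic energy, above the reactant at its lowest located minimum. The two ends of the step are separated by a -38.9 kcal/mol reaction energy at ωB97X-D/def2-SVP//B3LYP-D3(BJ)/def2-SVP in the gas phase, in electronic energy, between the reactant and the product, each at its lowest located minimum. Set against B3LYP-D3(BJ)/def2-SVP, ωB97X-D/def2-SVP//B3LYP-D3(BJ)/def2-SVP raises the barrier, counted from the reactant at its lowest located minimum, by 5.8 kcal/mol; both barriers are in electronic energy in the gas phase.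

And when that second functional stays and the basis set changes? Two further single points answer this. One of them has a 23.3 kcal/mol barrier at ωB97X-D/def2-TZVP//B3LYP-D3(BJ)/def2-SVP in the gas phase, in electronic energy, above the reactant at its lowest located minimum. For the two ends it has a -38.8 kcal/mol reaction energy at ωB97X-D/def2-TZVP//B3LYP-D3(BJ)/def2-SVP in the gas phase, in electronic energy, between the reactant and the product, each at its lowest located minimum. Set against B3LYP-D3(BJ)/def2-SVP, ωB97X-D/def2-TZVP//B3LYP-D3(BJ)/def2-SVP raises the barrier, counted from the reactant at its lowest located minimum, by 4.5 kcal/mol; both barriers are in electronic energy in the gas phase.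

The last basis set remains. Here the saddle point stands at a 22.4 kcal/mol barrier at ωB97X-D/6-311+G(d,p)//B3LYP-D3(BJ)/def2-SVP in the gas phase, in electronic energy, above the reactant at its lowest located minimum. The two ends of the step come with a -40.2 kcal/mol reaction energy at ωB97X-D/6-311+G(d,p)//B3LYP-D3(BJ)/def2-SVP in the gas phase, in electronic energy, between the reactant and the product, each at its lowest located minimum. Set against B3LYP-D3(BJ)/def2-SVP, ωB97X-D/6-311+G(d,p)//B3LYP-D3(BJ)/def2-SVP raises the barrier, counted from the reactant at its lowest located minimum, by 3.6 kcal/mol; both barriers are in electronic energy in the gas phase.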